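Start with what the forecaster could see, and what it could not. It had the two drawn molecules, the product, the list of bonds that change and the question asked of it. It had no number from any calculation. You are in the same position for the next few minutes, so look at the structures with me.

To fix the names, partner A is `Cl[C:9]1=[CH:7]C[CH:8]=[CH:6]1`, which bears C6, C7, C8 and C9, and partner B is `[O:4]=[CH:3]C(F)(F)F`, which bears C3 and O4. Partner A is a five-membered carbon ring with two double bonds, and its chlorine stands on C9. Partner B is an aldehyde that carries a trifluoromethyl group on C3. What has to happen? Two new bonds close: C8-C3 forms and C7-O4 forms. C6-C9 rises to a double bond. C8-C6 drops to a single bond, C9-C7 drops to a single bond, and C3-O4 drops to a single bond as well. At the transition state the reacting atoms form a ring of six atoms, and the arrangement treated here is the exo one.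

How did the forecaster go on from there? The forecaster reasoned that the trifluoromethyl group pulls electron density away from C3 and makes it a sharp electrophile. It thought that O4 keeps its electrons and accepts the other partner's electrons poorly. It therefore expected C8-C3 to be the more developed of the two new bonds at the saddle point, and it expected C7-O4 to remain long. The forecaster argued that the chlorine next to C7 would take away some of that carbon's nucleophilic character, which should hold the carbon-oxygen bond back further. On the barrier, the forecaster judged that a ring-locked diene reacts readily and that the trifluoromethyl group should help the aldehyde along. It also thought that the overlap at the two contact points would stay imperfect, and that is how it settled on its figure. For the position along the path, the forecaster pictured one bond far along and the other scarcely started, so the transition state as a whole should be central.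

Now the calculation, beginning with geometry. What separates C8 from C3 at the saddle point? The optimised structure has a C8-C3 distance of 1.97 Å at the transition state, and the forecast of 2.05 Å for C8-C3 came out 0.08 Å too long, which counts as a hit. The other contact is the carbon-oxygen one, where you find a C7-O4 distance of 2.15 Å. For this second length, the forecast of 2.45 Å for C7-O4 came out 0.30 Å too long.

How far have the two bonds come? One convention is needed here: charges are IAO charges and bond orders are Wiberg bond orders in the IAO basis, at B3LYP-D3(BJ)/def2-SVP. By that count, C8-C3 has made 52% of its change in bond order at the transition state, and C7-O4 has made 33% of its change in bond order. Averaged over both, the two forming bonds have made 42% of their change in bond order on average. On the place of the saddle point along the path, the blind forecast that the transition state would be central holds: this is a central transition state.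

That leaves the height of the climb. How high is it? A word on the bookkeeping: barriers are counted from the separated molecules; unless something else is named they are given in electronic energy, in the gas phase, at ωB97M-V/def2-TZVP//B3LYP-D3(BJ)/def2-SVP. Computed in this way, the step has a 14.4 kcal/mol barrier in electronic energy above the separated molecules at ωB97M-V/def2-TZVP//B3LYP-D3(BJ)/def2-SVP in the gas phase. The blind forecast of 22.0 kcal/mol for the barrier in electronic energy above the separated molecules at ωB97M-V/def2-TZVP//B3LYP-D3(BJ)/def2-SVP in the gas phase came out 7.6 kcal/mol too high.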